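Two bonds have to be made in `C/[CH:6]=[N+:5](/C)[O-:7].FC(F)[C:9]#[CH:2]>>C[C@H:6]1[N:5](C)[O:7][CH:2]=[C:9]1C(F)F`: C6-C9 and O7-C2. On the left, these atoms sit in separate molecules. C6 carries a methyl group and a hydrogen and is double-bonded to N5. N5 carries a methyl group and the positive charge, and O7, bonded only to N5, carries the negative charge. C9 and C2 are the two alkyne carbons: C9 carries the difluoromethyl group and C2 carries a hydrogen. No bond has to be broken outright, but bonds do have to give something up. As drawn, C6-N5 drops to a single bond and C9-C2 drops to a double bond. N5-O7 is drawn as a single bond on both sides.

The drawn product holds a ring of five atoms. Walking round it, the ring runs C6, N5, O7, C2, C9 and back to C6. C9 still carries the difluoromethyl group, C2 keeps its hydrogen, and C6 is drawn as a stereocentre. The formal charges of the left-hand structure are gone on the right.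

The step drawn here, read from left to right, is a 1,3-dipolar cycloaddition of a nitrone to an alkyne.

A chemist handed this pair wants the height of the barrier and the place of the top on the path, and the drawing alone gives neither. So over to the calculation. What follows is electronic energy at B3LYP-D3(BJ)/def2-SVP in the gas phase wherever nothing else is named, with each barrier counted from the complex of the two partners. Here, by bond order is meant the Wiberg bond order in the IAO basis.

The atoms to watch are C6, C9, O7 and C2: 26% into the stretch of the path in which the bonds change, the electronic energy at B3LYP-D3(BJ)/def2-SVP in the gas phase stands at 11.0 kcal/mol above the complex of the two partners; C6-C9 is 2.41 Å long (bond order 0.17), O7-C2 is 2.20 Å long (0.21).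

How high is the top of the path? The calculation finds a barrier of 12.8 kcal/mol in electronic energy above the complex of the two partners at B3LYP-D3(BJ)/def2-SVP in the gas phase. Beside it stands a barrier of 15.4 kcal/mol in electronic energy above the complex of the two partners at ωB97M-V/def2-TZVP//B3LYP-D3(BJ)/def2-SVP in the gas phase.

Where does the transition state lie? The transition state lies at 39% of the stretch of the path in which the bonds change.

How far have C6-C9 and O7-C2 come by that point, counted in bond order? The two forming bonds have made 30% of their change in bond order at the transition state, on average: by that measure (under 40% early, over 60% late) it is early; where it lies on the way, in per cent of the stretch, is another measure.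

The path runs in one stage.

Then look again at C6-C9 and O7-C2: 99% into the stretch of the path in which the bonds change, the electronic energy at B3LYP-D3(BJ)/def2-SVP in the gas phase stands at 36.6 kcal/mol below the complex of the two partners; C6-C9 is 1.57 Å long (bond order 0.94), O7-C2 is 1.43 Å long (1.03).

At 99% of that stretch the path is not yet at its end: the energy there lies 9.3 kcal/mol above the minimum at the product end of the path. The step has a -45.9 kcal/mol reaction energy in electronic energy between the minima at the two ends of the path at B3LYP-D3(BJ)/def2-SVP in the gas phase.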